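The question is how high the barrier of the step `C[N-:1][N+:6]#[C:5]c1ccccc1.c1csc([C:3]#[CH:9])c1>>C[n:1]1[n:6][c:5](-c2ccccc2)[cH:9][c:3]1-c1cccs1` stands and what its transition state looks like. The forecaster could see the structures, the bonds that change, the level and the medium, and it could see no number of the calculation. The step drawn here, read from left to right, is a 1,3-dipolar cycloaddition of a nitrile imine to an alkyne. Partner A is `C[N-:1][N+:6]#[C:5]c1ccccc1`, which bears N1, C5 and N6, and partner B is `[CH:9]#[C:3]c1cccs1`, which bears C3 and C9.

As drawn, N1 carries the methyl group and is joined to N6, N6 is joined to C5, and C5 carries the phenyl group. In the alkyne, C3 carries the thienyl group and C9 is the terminal carbon with its hydrogen. C5-C9 forms and N1-C3 forms, so a ring of five atoms closes through N1, N6, C5, C9 and C3.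

The forecaster reasoned that partner A was a high-energy and strongly polarized species. It expected that character to keep the barrier down. It also expected the phenyl and thienyl groups to raise the barrier slightly by stabilizing the reactants. The forecaster judged that the methyl group on N1 would donate only weakly. The forecaster reasoned that C5 was the more reactive end of partner A. It thought that the terminal carbon C9 would be the easier target. It expected C5-C9 to be the shorter of the two forming bonds at the transition state. It expected N1-C3 to stay longer, since this bond would join the methyl-bearing nitrogen to the substituted carbon. The forecaster reasoned that the step would be strongly exothermic, with two new bonds and a new ring. It concluded that the transition state should resemble the reactants and should be early.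

Unless something else is named, an energy here is an electronic energy at ωB97M-V/def2-TZVP on geometries from B3LYP-D3(BJ)/def2-SVP in the gas phase, and a barrier is counted from the complex of the two partners. The path runs in one stage. On the geometries optimised at B3LYP-D3(BJ)/def2-SVP, the saddle point's and those of the minima on both sides, the barrier in electronic energy above the complex of the two partners in the gas phase comes to 11.2 kcal/mol at B3LYP-D3(BJ)/def2-SVP, 14.1 kcal/mol at M06-2X/def2-TZVP, 9.9 kcal/mol at PBE0-D3(BJ)/def2-SVP, 14.8 kcal/mol at ωB97X-D/6-311+G(d,p) and 13.3 kcal/mol at ωB97M-V/def2-TZVP. The blind forecast of 13.5 kcal/mol for the barrier in electronic energy above the complex of the two partners at ωB97M-V/def2-TZVP//B3LYP-D3(BJ)/def2-SVP in the gas phase came out 0.2 kcal/mol too high, which counts as a hit. Over the full step the calculation arrives at a reaction energy of -107.0 kcal/mol in electronic energy between the minima at the two ends of the path at ωB97M-V/def2-TZVP//B3LYP-D3(BJ)/def2-SVP in the gas phase.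

Turning to the forming bonds, the optimised saddle point has a C5-C9 distance of 2.30 Å at the transition state. The forecast of 2.22 Å for C5-C9 came out 0.08 Å too short, which counts as a hit. At the other end of the forming ring, the same structure has an N1-C3 distance of 2.55 Å. The forecast of 2.48 Å for N1-C3 came out 0.07 Å too short, which counts as a hit. The closed ring has a C5-C9 distance of 1.42 Å at the product end of the path and an N1-C3 distance of 1.37 Å.

Bond orders are Wiberg bond orders in the IAO basis and charges are IAO charges, at B3LYP-D3(BJ)/def2-SVP. In the framework of the partners, the saddle point has an N6-N1 bond order of 1.48 at the transition state, a C5-N6 bond order of 2.05 and a C9-C3 bond order of 2.56. On the side of the charges, partner A has given up 0.08 e of charge at the transition state, and partner B has taken up 0.08 e of charge at the transition state. The bond order of C5-C9 at the transition state, 0.23, is larger than that of N1-C3, 0.15. C5-C9 has covered 17% of the way to its product bond order at the transition state, and N1-C3 has covered 12% of the way to its product bond order. The two forming bonds have made 15% of their change in bond order on average, and the computed structure has a synchronicity of 0.84 at the transition state. The blind forecast that the transition state would be early holds: the transition state is early.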